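Which number is the barrier of `COC[C:1]1=[C:8](C)[CH2:5][N:6]=[N:3][CH2:7]1>>COC[C:1]([C:8](C)=[CH2:5])=[CH2:7].[N:6]#[N:3]`, when one saddle point can be quoted in several ways?

Start with the bonds. C5-N6 breaks. C7-N3 breaks. N3-N6 rises to a triple bond, and the two nitrogens leave as dinitrogen. C5-C8 rises to a double bond. C1-C7 rises to a double bond. C8-C1 drops to a single bond. The reactant is a six-membered ring with two adjacent nitrogens. A methyl group stands on C8, and a methoxymethyl group stands on C1.

The step drawn here, read from left to right, is a retro-Diels-Alder loss of dinitrogen from a 3,6-dihydropyridazine to a diene.

Three questions are open. How high is the saddle point above the reactant? Does that height change when the kind of energy changes? Does it change when the same structures are taken to other levels of theory?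

Energies are given in electronic energy at ωB97M-V/def2-TZVP//B3LYP-D3(BJ)/def2-SVP in the gas phase, unless something else is named, and a barrier is counted from the reactant at its lowest located minimum. On that convention, this step has a barrier of 14.8 kcal/mol in electronic energy above the reactant at its lowest located minimum at ωB97M-V/def2-TZVP//B3LYP-D3(BJ)/def2-SVP in the gas phase.

That is the bare starting point, and the other kinds of energy now come in one at a time. The vibrations at their zero point are the next rung of the ladder. With them, the step has a barrier of 13.2 kcal/mol in electronic energy with zero-point energy above the reactant at its lowest located minimum at ωB97M-V/def2-TZVP//B3LYP-D3(BJ)/def2-SVP in the gas phase.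

The enthalpy of activation is the difference in enthalpy between the saddle point and the reactant, the heat content that the molecule must take up to reach the saddle point. Here the step has a barrier of 13.3 kcal/mol in enthalpy above the reactant at its lowest located minimum at ωB97M-V/def2-TZVP//B3LYP-D3(BJ)/def2-SVP in the gas phase.

Free energy is the next rung. Its plain form gives a barrier of 13.3 kcal/mol in free energy (harmonic, 1 atm) above the reactant at its lowest located minimum at ωB97M-V/def2-TZVP//B3LYP-D3(BJ)/def2-SVP in the gas phase. Two choices remain inside free energy: the treatment of the low modes and the standard state. Changing the first alone gives a barrier of 13.3 kcal/mol in free energy (low modes after Grimme, 1 atm) above the reactant at its lowest located minimum at ωB97M-V/def2-TZVP//B3LYP-D3(BJ)/def2-SVP in the gas phase. Changing the second alone gives a barrier of 13.3 kcal/mol in free energy (harmonic, 1 M) above the reactant at its lowest located minimum at ωB97M-V/def2-TZVP//B3LYP-D3(BJ)/def2-SVP in the gas phase. Changing both gives a barrier of 13.3 kcal/mol in free energy (low modes after Grimme, 1 M) above the reactant at its lowest located minimum at ωB97M-V/def2-TZVP//B3LYP-D3(BJ)/def2-SVP in the gas phase.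

The same ladder can be walked at the level of the geometries themselves, this time in shifts. There, going from electronic energy to electronic energy with zero-point energy at B3LYP-D3(BJ)/def2-SVP in the gas phase lowers the barrier, counted from the reactant at its lowest located minimum, by 1.7 kcal/mol, and going from electronic energy to enthalpy at B3LYP-D3(BJ)/def2-SVP in the gas phase lowers the barrier, counted from the reactant at its lowest located minimum, by 1.6 kcal/mol. On the same ladder, going from electronic energy to free energy (harmonic, 1 atm) at B3LYP-D3(BJ)/def2-SVP in the gas phase lowers the barrier, counted from the reactant at its lowest located minimum, by 1.5 kcal/mol, while going from electronic energy to free energy (low modes after Grimme, 1 M) at B3LYP-D3(BJ)/def2-SVP in the gas phase lowers the barrier, counted from the reactant at its lowest located minimum, by 1.6 kcal/mol.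

Now return to the bare electronic energy and turn to the level of theory. The structures stay as they are, and only the method that prices them changes. Keeping the structures of the saddle point and of the minima on both sides as B3LYP-D3(BJ)/def2-SVP gave them, the barrier in electronic energy above the reactant at its lowest located minimum in the gas phase is 11.1 kcal/mol at B3LYP-D3(BJ)/def2-SVP, 15.5 kcal/mol at PBE0-D3(BJ)/def2-SVP, 15.8 kcal/mol at ωB97X-D/6-311+G(d,p), 16.0 kcal/mol at ωB97X-D/def2-TZVP and 14.8 kcal/mol at ωB97M-V/def2-TZVP. Each of these levels can also be read as a shift from the level of the geometries. Set against B3LYP-D3(BJ)/def2-SVP, PBE0-D3(BJ)/def2-SVP//B3LYP-D3(BJ)/def2-SVP raises the barrier, counted from the reactant at its lowest located minimum, by 4.4 kcal/mol, both in electronic energy in the gas phase. Likewise, set against B3LYP-D3(BJ)/def2-SVP, ωB97X-D/6-311+G(d,p)//B3LYP-D3(BJ)/def2-SVP raises the barrier, counted from the reactant at its lowest located minimum, by 4.6 kcal/mol, both in electronic energy in the gas phase. Finally, set against B3LYP-D3(BJ)/def2-SVP, ωB97X-D/def2-TZVP//B3LYP-D3(BJ)/def2-SVP raises the barrier, counted from the reactant at its lowest located minimum, by 4.8 kcal/mol, both in electronic energy in the gas phase.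

Where does the step lead? It leaves the diene `C=C(C)C(=C)COC` and dinitrogen `N#N`. For the whole step the calculation arrives at a -31.4 kcal/mol reaction energy in electronic energy between the minima at the two ends of the path at B3LYP-D3(BJ)/def2-SVP in the gas phase, and beside it stands a -36.8 kcal/mol reaction energy in electronic energy between the minima at the two ends of the path at ωB97M-V/def2-TZVP//B3LYP-D3(BJ)/def2-SVP in the gas phase.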